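`C[Si](C)(C)O[C:2](=[CH2:6])[CH2:3][Se@:5](C)=[O:9]>>C[Si](C)(C)O[C:2]([CH2:6][O:9][Se:5]C)=[CH2:3]`

`CC(C)(C)O[C:2](=[CH2:6])[CH2:3][Se@@:5](C)=[O:9]>>CC(C)(C)O[C:2]([CH2:6][O:9][Se:5]C)=[CH2:3]`

The two reactions drawn here belong to one class: read from left to right, each is a [2,3]-sigmatropic rearrangement of an allylic sulfoxide or selenoxide (the Mislow-Evans type).

The working part of the molecule is the same in the trimethylsiloxy member and the tert-butoxy member. Selenium, Se5, carries a methyl group and an oxygen, O9, and is bonded to the allyl chain at C3. C3 is bonded to C2, and C2 is double-bonded to C6, the methylene end of the alkene. Each starting material is an allylic selenoxide and also an enol ether. C6-O9 forms and C3-Se5 breaks. As drawn, C2-C3 rises to a double bond, C6-C2 drops to a single bond, and Se5-O9 drops to a single bond. The reacting atoms C6, C2, C3, Se5 and O9 form a ring of five atoms at the transition state. The group that varies sits on C2, joined to it through an oxygen atom: trimethylsiloxy in the trimethylsiloxy member, tert-butoxy in the tert-butoxy member. C2 itself forms and breaks no bond; it stands next to C3 and C6, which do. In each product the alkene runs from C2 to C3 and the varied group stays on C2, while C6 holds O9, and O9 is bonded to Se5, which keeps its methyl group.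

The kind of energy and the level stay the same throughout: electronic energy, at B3LYP-D3(BJ)/def2-SVP; a gap is called only where it is larger than 1.0 kcal/mol; a barrier means, for both members, the height above the reactant at its lowest located minimum; no structure is optimised anew in the solvent model: the geometries are the gas-phase ones.

In the gas phase the calculation gives 14.6 kcal/mol for the trimethylsiloxy member and 13.4 kcal/mol for the tert-butoxy member; between the two lies a gap of 1.2 kcal/mol, the tert-butoxy member being the lower.

In a conductor-like polarizable continuum model of acetonitrile one finds a barrier of 16.7 kcal/mol for the trimethylsiloxy member and of 16.3 kcal/mol for the tert-butoxy member; with 0.4 kcal/mol between the two, the barriers are too close to call.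

From the gas phase to the conductor-like model of acetonitrile the trimethylsiloxy member's barrier moves by +2.1 kcal/mol and the tert-butoxy member's by +2.9 kcal/mol; the tert-butoxy member's barrier less the trimethylsiloxy member's makes a gap of -1.2 kcal/mol before the change and of -0.4 kcal/mol after, a move of 0.8 kcal/mol.

Across 156 counted pairs of 125 reactions in this class, a gap moves by 0.5 kcal/mol in the median where a barrier moves by 2.8 kcal/mol (sizes alone), and by 1.2 kcal/mol or less in eight pairs of ten; counted over the 86 pairs whose gap is called in the gas phase: the same order in the conductor-like model of acetonitrile in 73, the other order in none, too close to call in 13; this pair is among those counted.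

With a further pair of the class in view, the estimate of the gap in the conductor-like model of acetonitrile is the gap in the gas phase, to within 1.2 kcal/mol in eight cases of ten; a single barrier is another matter: its median move, 2.8 kcal/mol, is at least twice the gap's, 0.5 kcal/mol; these numbers leave aside how near the continuum model comes to the truth.

For this pair the gap's move is 0.8 kcal/mol: within the 1.2 kcal/mol of eight in ten; the pair's order, called in the gas phase, comes too close to call in the conductor-like model of acetonitrile.

How often such an estimate holds was counted on some computed cases of the class; for further cases it may hold less often.

Outside that comparison, on the same geometries, the more reliable ωB97M-V/def2-TZVP gives gas-phase barriers of 23.0 kcal/mol for the trimethylsiloxy member and 23.6 kcal/mol for the tert-butoxy member. By those values the two barriers are too close to rank. In acetonitrile, by the same solvent shifts as above, they become 25.1 kcal/mol for the trimethylsiloxy member and 26.5 kcal/mol for the tert-butoxy member, so there the trimethylsiloxy member has the lower barrier.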